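On seeing `C1C(=O)[C@H](C(OC)=O)[C@@H]([N:3]([C@H]1c1ncccc1)CC=C)c1ccccn1.C(NC)(=O)[CH2:4][Cl:9]>>C=CC[N@@+:3]1([CH2:4]C(=O)NC)[C@@H](c2ccccn2)CC(=O)[C@H](C(=O)OC)[C@@H]1c1ccccn1.[Cl-:9]` the forecaster thought of N3 attacking C4 from behind and expelling chloride. The drawing shows an SN2 attack on an alkyl halide by a tertiary amine. The substrate has a six-membered ring that bears two pyridyl groups, a ketone carbonyl and an ester group. Its ring nitrogen N3 carries an allyl group. In the chloroacetamide, C4 bears Cl9 and is bonded to the amide carbonyl carbon. Between the two sides N3-C4 forms and C4-Cl9 breaks. In the product N3 carries four carbon substituents and a formal positive charge, and chloride stands as the anion.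

The forecaster reasoned that two neutral partners must develop an ion pair at the transition state. It expected the amide carbonyl beside C4 to lower the barrier. It also thought that the amide hydrogen and the large polarisable substrate would help with the growing charge. N3 should be hindered by the two pyridyl-bearing ring carbons and the allyl group, and it should be less basic because of the pyridyl groups and the ester. Bringing two molecules together should add an entropic penalty as well. From these opposing effects the forecaster inferred a single value for the barrier. It reasoned that the demand for charge separation would stretch C4-Cl9 beyond its normal length. It thought that the hindrance at N3 would keep the nitrogen somewhat farther from C4 than in an unhindered amine.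

For the numbers, gas-phase free energy (Grimme's treatment of low modes, 1 atm and 298 K) is meant, counted from the separated molecules, where nothing else is named. Both energies and geometries stem from a neural network potential, OrbMol v2. The calculation arrives at a 39.3 kcal/mol barrier. The blind forecast of 33.0 kcal/mol for the barrier lay 6.3 kcal/mol too low. One initial conformer stands behind the barrier.

Next come the bonds themselves. Wiberg bond orders and charges are from GFN2-xTB. At the transition state the two changing bonds carry a bond order of 0.37 for N3-C4 at the saddle and a bond order of 0.49 for C4-Cl9. The geometry around the central carbon shows N3-C4-Cl9 at 158° at the saddle. Across the two partners, the substrate has given up charge at the transition state, while the chloroacetamide has taken up charge at the saddle point.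

The carbon-chlorine distance appears as C4-Cl9 at 1.79 Å in the path's first minimum and as C4-Cl9 at 2.36 Å in the transition structure. The guess of 2.40 Å for C4-Cl9 lay 0.04 Å too long. On the nitrogen side, the optimised structures have N3-C4 of length 1.51 Å at the path's product end and N3-C4 at 2.05 Å at the saddle. The guess of 2.00 Å for N3-C4 turned out 0.05 Å too short. The potential imitates ωB97M-V/def2-TZVPD.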